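The forecaster could see the drawn structures and the bonds that change. It could see no energy, no length and no charge from the calculation.

The reaction as drawn is `Clc1ccc([NH2+:6][BH3-:3])cc1.FC[CH:5]=[O:4]>>Clc1ccc([NH:6][BH2:3])cc1.FC[CH2:5][OH:4]`. As drawn, from left to right, this step is a transfer of two hydrogens from an amine borane to a carbonyl group. Partner A is `[BH3-:3][NH2+:6]c1ccc(Cl)cc1`, which bears H3, H6, B3 and N6, and partner B is `[O:4]=[CH:5]CF`, which bears O4 and C5.

What do the drawn structures show? In partner A, N6 bears H6 and an aryl ring with a chlorine para to it. B3 sits on N6 and bears H3 among its hydrogens. In partner B, C5 carries O4 as an aldehyde group and stands next to a carbon that bears one fluorine. The bonds H6-O4 and H3-C5 form, while H6-N6 and B3-H3 break. The C5-O4 bond drops to a single bond.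

What could the forecaster make of the substituents? The forecaster reasoned that the fluorine would withdraw electron density and make C5 more electrophilic. It reasoned that the chlorinated aryl group would pull density from N6 and make that nitrogen more acidic. It thought that this pull would leave the hydrogens on boron a little less hydridic. The forecaster concluded that the activated aldehyde would ease the climb.

What shape should the transition state have? The forecaster reasoned that the attack of H3 on C5 would be the harder event. It expected B3-H3 to be strongly stretched and H6-N6 to be stretched only mildly. The forecaster inferred from these two coordinates that the transition state would sit midway overall.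

How high is the barrier? The setting, unless another is named: electronic energy, M06-2X/def2-TZVP//B3LYP-D3(BJ)/def2-SVP, the gas phase, with a barrier measured from the separated molecules. From the first of two starting points, the calculation arrives at a 10.0 kcal/mol barrier in electronic energy above the complex of the two partners at M06-2X/def2-TZVP//B3LYP-D3(BJ)/def2-SVP in the gas phase. From the other, the path shows a 0.3 kcal/mol barrier in electronic energy above the separated molecules at M06-2X/def2-TZVP//B3LYP-D3(BJ)/def2-SVP in the gas phase. The blind forecast of 22.0 kcal/mol for the barrier in electronic energy above the separated molecules at M06-2X/def2-TZVP//B3LYP-D3(BJ)/def2-SVP in the gas phase was 21.7 kcal/mol too high.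

What does the whole step come to? Across both sides the calculation has a reaction energy that comes to -33.8 kcal/mol in electronic energy between the separate, relaxed molecules of the two sides at M06-2X/def2-TZVP//B3LYP-D3(BJ)/def2-SVP in the gas phase.

Where does the energy of the climb go? The first cost is 16.3 kcal/mol of electronic energy to distort partner A into its transition-state shape at B3LYP-D3(BJ)/def2-SVP in the gas phase. The second is 12.6 kcal/mol of electronic energy to distort partner B into its transition-state shape at B3LYP-D3(BJ)/def2-SVP in the gas phase. Opposite these costs stands an electronic interaction energy of -34.6 kcal/mol between the two distorted partners at the transition state at B3LYP-D3(BJ)/def2-SVP in the gas phase.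

Which way does charge run between the partners? The gap from the HOMO of partner A to the LUMO of partner B at B3LYP-D3(BJ)/def2-SVP, 5.7 eV, is smaller than the gap from the HOMO of partner B to the LUMO of partner A at B3LYP-D3(BJ)/def2-SVP, 6.3 eV. The charges are IAO charges and the bond orders are of Wiberg's kind, in the IAO basis, at B3LYP-D3(BJ)/def2-SVP. At the saddle of the path, partner A has given up 0.27 e of charge at the transition state, and partner B has taken up 0.27 e of charge at the transition state. Within that shift, O4 carries -0.41 e on O4 at the reactant end of the path and then -0.55 e on O4 at the transition state. The boron atom carries -0.34 e on B3 at the reactant end of the path and then -0.17 e on B3 at the transition state.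

How do the bonds that break stretch? Take the boron end of partner A. The path begins at B3-H3 measuring 1.23 Å at the reactant end of the path and reaches B3-H3 measuring 1.35 Å at the transition state. The forecast of 1.40 Å for B3-H3 was 0.05 Å too long, which counts as a hit.

The nitrogen end comes next. On this side the optimised structures have H6-N6 measuring 1.03 Å at the reactant end of the path and then H6-N6 measuring 1.12 Å at the transition state. The forecast of 1.15 Å for H6-N6 was 0.03 Å too long, which counts as a hit.

And the bonds that form? The computed structure has H6-O4 measuring 1.42 Å and H3-C5 measuring 1.41 Å. The new bonds end up with H6-O4 measuring 0.97 Å at the product end of the path and H3-C5 measuring 1.11 Å.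

How far along is the transition state as a whole? The new bonds stand at a bond order of 0.25 for H6-O4 at the transition state and a bond order of 0.40 for H3-C5. The old ones stand at a bond order of 0.63 for H6-N6 and a bond order of 0.54 for B3-H3. H6-O4 has covered 25% of the way to its product bond order, and H3-C5 has covered 42% of the way to its product bond order. H6-N6 has covered 24% of the way to its product bond order, and B3-H3 has covered 45% of the way to its product bond order. The four forming and breaking bonds have made 34% of their change in bond order on average. Along the path the bonds change in one stage. The blind forecast that the transition state would be central does not hold: this is an early transition state.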